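`CC(=O)[C:6]#[N+:2][O-:8].C[C:3]#[C:4]c1cccnc1`

An acetyl group sits on C6, a methyl group on C3 and a pyridine ring on C4 in the step drawn as `CC(=O)[C:6]#[N+:2][O-:8].C[C:3]#[C:4]c1cccnc1>>CC(=O)[c:6]1[n:2][o:8][c:3](C)[c:4]1-c1cccnc1`. The step drawn here, read from left to right, is a 1,3-dipolar cycloaddition of a nitrile oxide to an alkyne. On the left stand two separate molecules. The nitrile oxide `CC(=O)[C:6]#[N+:2][O-:8]` is built on a chain of three labelled atoms: C6 is joined by a triple bond to N2, which bears a formal positive charge, and N2 is joined by a single bond to O8, which bears a formal negative charge. The carbonyl carbon of the acetyl group is bonded directly to C6, and C6 carries no hydrogen. The alkyne `C[C:3]#[C:4]c1cccnc1` has a triple bond between C3 and C4, and neither of these carbons carries hydrogen. The pyridine ring is joined to C4 through a ring carbon that is separated from the ring nitrogen by one further ring carbon. On the right stands one molecule, the isoxazole `CC(=O)[c:6]1[n:2][o:8][c:3](C)[c:4]1-c1cccnc1`, with a five-membered ring that runs C6, N2, O8, C3, C4 and back to C6. Two bonds form, C6-C4 and O8-C3. The new bond from C6 joins the acetyl-bearing carbon to the pyridine-bearing carbon, and the new bond from O8 reaches the methyl-bearing carbon. No bond is gone from the drawing. C6-N2 and C4-C3, triple on the left, are drawn as ring double bonds on the right. N2 and O8 carry no formal charge in the product. Electronic energies in the gas phase are used throughout; the geometries come from B3LYP-D3(BJ)/def2-SVP and stay the same at both levels; reaction energies are differences between the separate, relaxed molecules of the two sides. For this step the calculation gives a reaction energy of -81.4 kcal/mol at B3LYP-D3(BJ)/def2-SVP and of -75.1 kcal/mol at B3LYP-D3(BJ)/def2-TZVP; that is a shift of +6.3 kcal/mol. For this class (231 counted steps), the shift has its median at +6.5 kcal/mol; +5.4 kcal/mol to +7.7 kcal/mol holds eight of ten; this step, one of those counted, lies inside that span. Given a further step of the class, the class's rule gives that step's reaction energy at B3LYP-D3(BJ)/def2-TZVP as the one at B3LYP-D3(BJ)/def2-SVP plus 6.5 kcal/mol, with a margin of 1.2 kcal/mol (how far that span reaches from its median); what the margin covers is the shift's spread among the counted steps, not the error of either level. For this step the rule yields -81.4 kcal/mol plus 6.5 kcal/mol, that is -74.9 kcal/mol; the value computed at B3LYP-D3(BJ)/def2-TZVP is -75.1 kcal/mol, 0.2 kcal/mol away, inside the margin. B3LYP-D3(BJ)/def2-TZVP puts this step's reaction energy too high: on the same geometries ωB97M-V/def2-TZVP gives -86.4 kcal/mol.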